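Notes to self on the hydrogen shift in `Nc1[cH:6][cH:2][cH:4][nH:7]1`. One bond has to be made and one broken: C2-H6 forms and C6-H6 breaks. Same hydrogen in both, so H6 simply hops from C6 to the neighbouring ring carbon C2. With labels the whole step is `Nc1[cH:6][cH:2][cH:4][nH:7]1>>NC1=[C-:6][CH2:2][CH+:4][NH:7]1`.

Reading the drawing of the reactant `Nc1[cH:6][cH:2][cH:4][nH:7]1`: a ring of five atoms, an amino group on the carbon next to C6, and N7 carrying its own hydrogen. In the product `NC1=[C-:6][CH2:2][CH+:4][NH:7]1` C6 has no hydrogen left and is drawn with a negative formal charge. C2 now carries two hydrogens. C4, which sits between C2 and N7, is drawn with a positive formal charge. The double bond drawn between C2 and C4 in the reactant is drawn single in the product.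

The saddle point and the minima on both sides were optimised at B3LYP-D3(BJ)/def2-SVP; every other level here is a single point on those structures. Convention for what comes next: unless something else is named, an energy here is an electronic energy at B3LYP-D3(BJ)/def2-SVP in the gas phase, and a barrier is counted from the minimum at the reactant end of the path.

Questions to keep in view. How high is the climb for moving H6 across? How does the number differ once the energy is taken at one of the three other levels?

Shifts come ahead of the absolute values, and I start with the dispersion term left out. Going from B3LYP-D3(BJ)/def2-SVP to B3LYP/def2-SVP//B3LYP-D3(BJ)/def2-SVP, in electronic energy in the gas phase, moves the barrier, counted from the minimum at the reactant end of the path, by 0.0 kcal/mol, which counts as about the same. Next the two levels with the triple-zeta basis set. Going from B3LYP-D3(BJ)/def2-SVP to M06-2X/def2-TZVP//B3LYP-D3(BJ)/def2-SVP, in electronic energy in the gas phase, moves the barrier, counted from the minimum at the reactant end of the path, by 0.5 kcal/mol, which counts as about the same. For the remaining level, going from B3LYP-D3(BJ)/def2-SVP to ωB97M-V/def2-TZVP//B3LYP-D3(BJ)/def2-SVP, in electronic energy in the gas phase, lowers the barrier, counted from the minimum at the reactant end of the path, by 1.6 kcal/mol.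

Now the barriers themselves, same order of levels: keeping the structures of the saddle point and of the minima on both sides as B3LYP-D3(BJ)/def2-SVP gave them, the barrier in electronic energy above the minimum at the reactant end of the path in the gas phase is 82.2 kcal/mol at B3LYP-D3(BJ)/def2-SVP, 82.2 kcal/mol at B3LYP/def2-SVP, 81.7 kcal/mol at M06-2X/def2-TZVP and 80.6 kcal/mol at ωB97M-V/def2-TZVP.

How much energy separates the two ends of the path? At the geometry's own level the calculation finds a reaction energy in electronic energy between the minima at the two ends of the path at B3LYP-D3(BJ)/def2-SVP in the gas phase that comes to 76.5 kcal/mol. With the dispersion term left out there is a reaction energy in electronic energy between the minima at the two ends of the path at B3LYP/def2-SVP//B3LYP-D3(BJ)/def2-SVP in the gas phase that comes to 76.4 kcal/mol. The third entry is a reaction energy in electronic energy between the minima at the two ends of the path at M06-2X/def2-TZVP//B3LYP-D3(BJ)/def2-SVP in the gas phase that comes to 75.7 kcal/mol. The list closes with a reaction energy in electronic energy between the minima at the two ends of the path at ωB97M-V/def2-TZVP//B3LYP-D3(BJ)/def2-SVP in the gas phase that comes to 73.8 kcal/mol.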